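Let us put the step on the board and look at it for a while: `C[C:7](C)=[S+:4][O-:9].C[C:1]#[C:2]c1cccc(C#N)c1>>C[C:7]1(C)[S:4][O:9][C:1](C)=[C:2]1c1cccc(C#N)c1`.

We start with the bonds that have to be made and broken. Two bonds have to be made: C7-C2 forms, and O9-C1 forms. As drawn, nothing breaks outright. C7-S4 drops to a single bond. In the alkyne C2-C1 is a triple bond, and in the product we draw it as a double bond. The sulfine carries a formal positive charge on S4 and a formal negative charge on O9, and the product we draw carries neither. C7 bears two methyl groups, C1 bears one methyl group, and C2 bears the aryl ring with its cyano group. C7 ends up joined to C2 and O9 to C1, while S4 stays bonded to both C7 and O9, so a ring of five atoms closes in the product: C7, S4, O9, C1 and C2.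

As drawn, from left to right, this step is a 1,3-dipolar cycloaddition of a sulfine (a thiocarbonyl oxide) to an alkyne.

We take the saddle point and the minima on both sides as optimised at B3LYP-D3(BJ)/def2-SVP, and every other level we discuss is a single point on those geometries. At the saddle point the reacting atoms form a ring of five atoms. Three questions stand open. How high is the barrier at the geometry's own level? What do the other levels give for the same saddle point? And how far does each of them stand from the geometry's own level?

What follows is electronic energy at B3LYP-D3(BJ)/def2-SVP in the gas phase wherever nothing else is named, with each barrier counted from the separated molecules. For this saddle point the calculation has a 12.2 kcal/mol barrier in electronic energy above the separated molecules at B3LYP-D3(BJ)/def2-SVP in the gas phase. We change the basis set and find a 12.0 kcal/mol barrier in electronic energy above the separated molecules at B3LYP-D3(BJ)/6-31G(d)//B3LYP-D3(BJ)/def2-SVP in the gas phase. Now we keep that basis set and change to the other functional, and the same structures carry a 15.6 kcal/mol barrier in electronic energy above the separated molecules at M06-2X/6-31G(d)//B3LYP-D3(BJ)/def2-SVP in the gas phase. Then we keep that functional, change the basis set once again, and arrive at a 23.5 kcal/mol barrier in electronic energy above the separated molecules at M06-2X/def2-TZVP//B3LYP-D3(BJ)/def2-SVP in the gas phase.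

What about the two ends of the step? At the geometry's own level we have a reaction energy of -56.0 kcal/mol in electronic energy between the separate, relaxed molecules of the two sides at B3LYP-D3(BJ)/def2-SVP in the gas phase. The next level on our board gives a reaction energy of -55.3 kcal/mol in electronic energy between the separate, relaxed molecules of the two sides at B3LYP-D3(BJ)/6-31G(d)//B3LYP-D3(BJ)/def2-SVP in the gas phase. The level after it has a reaction energy of -61.1 kcal/mol in electronic energy between the separate, relaxed molecules of the two sides at M06-2X/6-31G(d)//B3LYP-D3(BJ)/def2-SVP in the gas phase. The remaining level gives a reaction energy of -44.8 kcal/mol in electronic energy between the separate, relaxed molecules of the two sides at M06-2X/def2-TZVP//B3LYP-D3(BJ)/def2-SVP in the gas phase.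

Back to the saddle point, with the levels in the same order. Set against B3LYP-D3(BJ)/def2-SVP, B3LYP-D3(BJ)/6-31G(d)//B3LYP-D3(BJ)/def2-SVP moves the barrier, counted from the separated molecules, by 0.2 kcal/mol, which counts as about the same, both in electronic energy in the gas phase. For the next level on the board, set against B3LYP-D3(BJ)/def2-SVP, M06-2X/6-31G(d)//B3LYP-D3(BJ)/def2-SVP raises the barrier, counted from the separated molecules, by 3.4 kcal/mol, both in electronic energy in the gas phase. And for the remaining level, set against B3LYP-D3(BJ)/def2-SVP, M06-2X/def2-TZVP//B3LYP-D3(BJ)/def2-SVP raises the barrier, counted from the separated molecules, by 11.3 kcal/mol, both in electronic energy in the gas phase.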